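`C/[CH:4]=[N+:9](/C)[O-:7].C[C:3]#[CH:6]`

How far along its path does the saddle point of this step lie, and where does that place it among steps of its kind?

Let us start with the ring of atoms in which the bonds change: at the saddle point the reacting atoms form a ring of five, with C4, N9 and O7 from one molecule and C3 and C6 from the other. The reaction as drawn runs `C/[CH:4]=[N+:9](/C)[O-:7].C[C:3]#[CH:6]>>C[C@H:4]1[N:9](C)[O:7][CH:6]=[C:3]1C`. As drawn, from left to right, this step is a 1,3-dipolar cycloaddition of a nitrone to an alkyne.

Now take the molecules one at a time, reading only what the drawings show. In the nitrone `C/[CH:4]=[N+:9](/C)[O-:7]`, the reacting atoms run in a chain from C4 through N9 to O7. C4 is double-bonded to N9 and carries a methyl group and one hydrogen. N9 bears a formal positive charge and carries a methyl group of its own. O7 bears a formal negative charge and is bonded to N9 alone.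

In the alkyne `C[C:3]#[CH:6]`, C3 and C6 are joined by a triple bond. C3 carries a methyl group, and C6 carries one hydrogen. Each of the two carbons of the nitrone and the alkyne that meet in the new carbon-carbon bond therefore bears a methyl group, while the alkyne carbon that meets the oxygen bears a hydrogen.

Next, follow the bonds into the product `C[C@H:4]1[N:9](C)[O:7][CH:6]=[C:3]1C`. C4-C3 forms, joining the two methyl-bearing carbons. O7-C6 forms, joining the oxygen to the hydrogen-bearing end of the alkyne. C4-N9 drops to a single bond, and C3-C6 drops to a double bond. The N9-O7 bond is drawn as a single bond on both sides, and the two formal charges are gone from the drawing of the product. C4 keeps its methyl group and its hydrogen and is now a stereocentre, bonded to N9 and C3 as well. N9 keeps its methyl group, C3 keeps its methyl group, and C6 keeps its hydrogen.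

So how far have C4-C3 and O7-C6 come at the saddle point, and where does that put this step among its like?

At B3LYP-D3(BJ)/def2-SVP in the gas phase: electronic energies, counted from the complex of the two partners; a bond's progress is the share made of its change in Wiberg bond order between the path's two ends. The step has a barrier of 19.8 kcal/mol and a reaction energy of -38.7 kcal/mol. The saddle point in numbers: C4-C3 2.21 Å (bond order 0.33) and O7-C6 2.10 Å (bond order 0.33). There the two forming bonds have come 32% of their way on the mean; in its class, 223 steps computed alike, the median is 31% and eight of ten lie between 28% and 33%: this step lies at the upper edge of that span. Halved at the median of their reaction energies, -43.3 kcal/mol, these steps show a median of 29% at the saddle points of the more downhill half and of 32% in the other half: in this class the bonds have come less far at the saddle points of the more downhill steps; this step is of the less downhill half. Three classes computed alike, in the order of their median reaction energies, each with that median and with the median of how far the bonds have come at its saddle points: this step's class, 223 steps: -43.3 kcal/mol, 31%; a hetero-Diels-Alder reaction of a diene with a heterodienophile, 614 steps: -15.4 kcal/mol, 43%; a loss of dihydrogen from a five-membered ring (a 1,4-elimination across the ring), 128 steps: +10.1 kcal/mol, 47%.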